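`[H]/N=[C:4](\C)[CH:5](O)[C:7](=[O:2])[NH2:3]`

One bond has to be made, C4-N3, and two have to be broken, C5-C4 and C7-N3. In the reactant `[H]/N=[C:4](\C)[CH:5](O)[C:7](=[O:2])[NH2:3]`, C5 carries a hydroxyl group and stands between two carbon atoms: C4, the imine carbon with its methyl group, and C7, the amide carbon that holds O2 and the amino nitrogen N3. The amino group therefore has to leave C7 and arrive at C4, while C4 is released from C5. What remains of the C5 side is `O[CH:5]=[C:7]=[O:2]`, in which C5-C7 rises to a double bond next to the carbonyl C7-O2. The other fragment is `[H]/N=[C:4](\C)[NH2:3]`, where C4 now holds both nitrogen atoms and the methyl group. The whole change reads `[H]/N=[C:4](\C)[CH:5](O)[C:7](=[O:2])[NH2:3]>>O[CH:5]=[C:7]=[O:2].[H]/N=[C:4](\C)[NH2:3]`. At the saddle point the reacting atoms N3, C4, C5 and C7 form a ring of four atoms. The saddle point and the minima on both sides of it were optimised at B3LYP-D3(BJ)/def2-SVP in the gas phase, and the other levels are single points on those geometries. Three questions are open. How high is the barrier for exchanging these bonds through a four-membered ring? What does it cost to split one molecule into two fragments? How much does each number move when the level is changed? For the energies a convention is needed: what follows is electronic energy at B3LYP-D3(BJ)/def2-SVP in the gas phase wherever nothing else is named, with each barrier counted from the minimum at the reactant end of the path. For the climb at the geometry's own level the calculation gives a barrier of 76.0 kcal/mol in electronic energy above the minimum at the reactant end of the path at B3LYP-D3(BJ)/def2-SVP in the gas phase. For the step as a whole it gives a reaction energy of 38.0 kcal/mol in electronic energy between the minima at the two ends of the path at B3LYP-D3(BJ)/def2-SVP in the gas phase. The same functional can be taken with its dispersion term left out, and the calculation then gives a barrier of 77.1 kcal/mol in electronic energy above the minimum at the reactant end of the path at B3LYP/def2-SVP//B3LYP-D3(BJ)/def2-SVP in the gas phase. The accompanying value for the whole step is a reaction energy of 36.3 kcal/mol in electronic energy between the minima at the two ends of the path at B3LYP/def2-SVP//B3LYP-D3(BJ)/def2-SVP in the gas phase. As for the term itself, at B3LYP-D3(BJ)/def2-SVP, in electronic energy, the D3(BJ) dispersion term lowers the barrier, counted from the minimum at the reactant end of the path, by 1.1 kcal/mol. Next comes the other functional with its own basis set, for which the calculation gives a barrier of 75.4 kcal/mol in electronic energy above the minimum at the reactant end of the path at M06-2X/def2-TZVP//B3LYP-D3(BJ)/def2-SVP in the gas phase. With it goes a reaction energy of 39.2 kcal/mol in electronic energy between the minima at the two ends of the path at M06-2X/def2-TZVP//B3LYP-D3(BJ)/def2-SVP in the gas phase. Against the geometry's own level, going from B3LYP-D3(BJ)/def2-SVP to M06-2X/def2-TZVP//B3LYP-D3(BJ)/def2-SVP, in electronic energy in the gas phase, moves the barrier, counted from the minimum at the reactant end of the path, by 0.6 kcal/mol, which counts as about the same.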